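`CC(=O)[C@:4]1(C)[CH2:3][CH:6]=[N:2]1`

How much does it cost to open this ring at C3-C4, and where does the step end?

Notes to self, the step as drawn: `CC(=O)[C@:4]1(C)[CH2:3][CH:6]=[N:2]1>>CC(=O)/[C:4](C)=[N:2]/[CH:6]=[CH2:3]`.

As drawn, from left to right, this step is a four-electron ring opening of a 1-azetine.

Reading the left side: the reactant is a four-membered ring. Going round it, C4 is joined to C3, C3 to C6, C6 to N2 through a double bond, and N2 back to C4. C3 is a methylene carbon and C6 carries one hydrogen. C4 is the quaternary stereocentre, holding a methyl group and an acetyl group, and neither group takes part in the change as drawn. On the right side the ring is gone, and the chain runs from the terminal methylene carbon C3 through C6 and N2 to C4.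

The bookkeeping from the drawing: C3-C4 breaks. C3-C6 rises to a double bond. N2-C4 rises to a double bond. C6-N2 drops to a single bond.

For the bonds and atoms, charges are IAO charges and bond orders are Wiberg bond orders in the IAO basis, at B3LYP-D3(BJ)/def2-SVP.

Open questions for the saddle point: how long has C3-C4 become, how far have the neighbouring bonds moved by then, and does charge pile up on either end of the breaking bond?

The optimised structures have a C3-C4 distance of 1.58 Å at the reactant end of the path and a C3-C4 distance of 2.17 Å at the transition state. The same saddle point shows a C3-C4 bond order of 0.53, and C3-C4 has covered 47% of the way to its product bond order. Around the ring, the neighbours stand at a C3-C6 bond order of 1.33, an N2-C4 bond order of 1.28 and a C6-N2 bond order of 1.61. The transition state is central. Along the path the bonds change in one stage.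

Now the charges. At the methylene end the calculation has a charge of -0.29 e on C3 at the reactant end of the path and a charge of -0.34 e on C3 at the transition state. At the other end of the breaking bond it has a charge of 0.11 e on C4 at the reactant end of the path and a charge of 0.14 e on C4 at the transition state.

Now the cost, and first the convention: the level is ωB97M-V/def2-TZVP//B3LYP-D3(BJ)/def2-SVP in the gas phase, the energies are given in free energy (low modes after Grimme, 1 atm) and a barrier is counted from the reactant at its lowest located minimum, unless something else is named.

On the geometries optimised at B3LYP-D3(BJ)/def2-SVP, the saddle point's and those of the minima on both sides, the barrier in free energy (low modes after Grimme, 1 atm) above the reactant at its lowest located minimum in the gas phase comes to 32.6 kcal/mol at B3LYP-D3(BJ)/def2-SVP, 38.2 kcal/mol at M06-2X/6-31G(d), 37.5 kcal/mol at M06-2X/def2-TZVP, 39.0 kcal/mol at ωB97X-D/def2-SVP and 38.0 kcal/mol at ωB97M-V/def2-TZVP.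

Does a continuum of acetonitrile around the molecule shift that barrier?

The barrier, counted from the reactant at its lowest located minimum, rises by 1.2 kcal/mol on the way from the gas phase into the SMD (solvation model based on density) continuum model of acetonitrile, at B3LYP-D3(BJ)/def2-SVP, in electronic energy.

The barrier, counted from the reactant at its lowest located minimum, moves by 0.5 kcal/mol on the way from the gas phase into a conductor-like polarizable continuum model of acetonitrile, at B3LYP-D3(BJ)/def2-SVP, in electronic energy: the two values count as about the same.

And where does the step end? The open chain comes in with a -7.1 kcal/mol reaction energy in free energy (low modes after Grimme, 1 atm) between the reactant and the product, each at its lowest located minimum at ωB97M-V/def2-TZVP//B3LYP-D3(BJ)/def2-SVP in the gas phase.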